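Q: How much does the barrier of this one step depend on the level of theory?

A: Begin with the bonds in the step as drawn, `C[CH:1]=[N+:5]=[N-:7].N#CC[C:9]#[CH:3]>>C[C@@H:1]1[N:5]=[N:7][CH:3]=[C:9]1CC#N`: C1-C9 and N7-C3 are the new bonds. C1-N5 drops to a single bond, and the triple bond C9-C3 drops to a double bond. As drawn, from left to right, this step is a 1,3-dipolar cycloaddition of a diazo compound to an alkyne.

The saddle point and the minima on both sides were optimised at B3LYP-D3(BJ)/def2-SVP. At the saddle point, the reacting atoms C1, N5, N7, C3 and C9 form a ring of five atoms. Each of the other levels is a single point on those structures. Two questions are open. How high is the barrier at the geometry's own level, and what is the reaction energy there? And what does each of the other levels give?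

The level is B3LYP-D3(BJ)/def2-SVP in the gas phase, the energies are given in electronic energy and a barrier is counted from the separated molecules, unless something else is named. For this step the calculation finds an 8.9 kcal/mol barrier at B3LYP-D3(BJ)/def2-SVP in the gas phase, in electronic energy, above the separated molecules. Its two sides are separated by a reaction energy of -57.7 kcal/mol at B3LYP-D3(BJ)/def2-SVP in the gas phase, in electronic energy, between the separate, relaxed molecules of the two sides.

Now take the other levels one by one, starting with B3LYP/def2-SVP. Here the step has a 15.9 kcal/mol barrier at B3LYP/def2-SVP//B3LYP-D3(BJ)/def2-SVP in the gas phase, in electronic energy, above the separated molecules. Beside it stands a reaction energy of -51.2 kcal/mol at B3LYP/def2-SVP//B3LYP-D3(BJ)/def2-SVP in the gas phase, in electronic energy, between the separate, relaxed molecules of the two sides. In electronic energy in the gas phase, the change from B3LYP-D3(BJ)/def2-SVP to B3LYP/def2-SVP//B3LYP-D3(BJ)/def2-SVP raises the barrier, counted from the separated molecules, by 7.0 kcal/mol.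

What happens when the basis set is changed as well? Next comes a 14.5 kcal/mol barrier at B3LYP/6-31G(d)//B3LYP-D3(BJ)/def2-SVP in the gas phase, in electronic energy, above the separated molecules. The same level brings a reaction energy of -55.4 kcal/mol at B3LYP/6-31G(d)//B3LYP-D3(BJ)/def2-SVP in the gas phase, in electronic energy, between the separate, relaxed molecules of the two sides. In electronic energy in the gas phase, the change from B3LYP-D3(BJ)/def2-SVP to B3LYP/6-31G(d)//B3LYP-D3(BJ)/def2-SVP raises the barrier, counted from the separated molecules, by 5.6 kcal/mol.

Two further basis sets remain for the level of the geometry. The first entry is a 7.5 kcal/mol barrier at B3LYP-D3(BJ)/6-31G(d)//B3LYP-D3(BJ)/def2-SVP in the gas phase, in electronic energy, above the separated molecules, and with it goes a reaction energy of -61.9 kcal/mol at B3LYP-D3(BJ)/6-31G(d)//B3LYP-D3(BJ)/def2-SVP in the gas phase, in electronic energy, between the separate, relaxed molecules of the two sides. In electronic energy in the gas phase, the change from B3LYP-D3(BJ)/def2-SVP to B3LYP-D3(BJ)/6-31G(d)//B3LYP-D3(BJ)/def2-SVP lowers the barrier, counted from the separated molecules, by 1.4 kcal/mol. The second entry is an 11.0 kcal/mol barrier at B3LYP-D3(BJ)/def2-TZVP//B3LYP-D3(BJ)/def2-SVP in the gas phase, in electronic energy, above the separated molecules, and with it goes a reaction energy of -53.2 kcal/mol at B3LYP-D3(BJ)/def2-TZVP//B3LYP-D3(BJ)/def2-SVP in the gas phase, in electronic energy, between the separate, relaxed molecules of the two sides. In electronic energy in the gas phase, the change from B3LYP-D3(BJ)/def2-SVP to B3LYP-D3(BJ)/def2-TZVP//B3LYP-D3(BJ)/def2-SVP raises the barrier, counted from the separated molecules, by 2.1 kcal/mol.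

One level is left, PBE0-D3(BJ)/def2-SVP. It yields an 8.2 kcal/mol barrier at PBE0-D3(BJ)/def2-SVP//B3LYP-D3(BJ)/def2-SVP in the gas phase, in electronic energy, above the separated molecules, together with a reaction energy of -66.4 kcal/mol at PBE0-D3(BJ)/def2-SVP//B3LYP-D3(BJ)/def2-SVP in the gas phase, in electronic energy, between the separate, relaxed molecules of the two sides. In electronic energy in the gas phase, the change from B3LYP-D3(BJ)/def2-SVP to PBE0-D3(BJ)/def2-SVP//B3LYP-D3(BJ)/def2-SVP moves the barrier, counted from the separated molecules, by 0.7 kcal/mol: the two values count as about the same.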